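A: Here is what the forecaster saw: `N#Cc1cccc(/[CH:1]=[CH:5]\[CH:9]=[CH:6]/[CH:7]=[CH2:8])c1>>N#Cc1cccc([C@@H:1]2[CH2:8][CH:7]=[CH:6][CH:9]=[CH:5]2)c1`. Its first thought was that the open chain should curl until its two ends meet.

B: What does the drawing itself fix?

A: The chain runs C1, C5, C9, C6, C7, C8. C1 carries the aryl ring with the cyano group in the meta position, and C8 is a bare methylene end. C8-C1 forms and no bond breaks. C5-C1 drops to a single bond and C9-C5 rises to a double bond. C6-C9 drops to a single bond and C7-C6 rises to a double bond. C8-C7 drops to a single bond. The product carries a six-membered ring with two conjugated double bonds.

B: So what kind of step is it?

A: The step drawn here, read from left to right, is a 6 pi electrocyclic ring closure.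

B: What did the forecaster make of the substituents?

A: The forecaster reasoned that C1 would give up part of its conjugation with the aryl ring on turning tetrahedral, and that this should nudge the barrier up a little. The meta cyano group should reach C1 only inductively and change little. The bare methylene at C8 should put nothing in the way of the closure.

B: Does the chain pay anything to get its ends together?

A: The forecaster assumed that bringing the extended chain into a helical reactive shape would cost a little more as well. The forecaster concluded that the barrier should sit a little above that of an unsubstituted chain.

B: And the forming bond?

A: The forecaster pictured bonding spread around the whole ring of atoms, so the forming bond should stay long at the transition state.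

B: Where should that transition state sit along the path?

A: The forecaster reasoned that the closure would trade a pi bond for a new single bond and give up some conjugation. The reaction should therefore be mildly exothermic, and the transition state should be central.

B: Now the calculation. Does anything lie between chain and ring?

A: The path has a single stage.

B: On what footing do the energies stand?

A: Energies are given in free energy (harmonic, 1 atm) at ωB97M-V/def2-TZVP//B3LYP-D3(BJ)/def2-SVP in the gas phase and a barrier is counted from the reactant at its lowest located minimum, unless something else is named.

B: Does a continuum medium move the climb?

A: The barrier, counted from the reactant at its lowest located minimum, moves by 0.7 kcal/mol on the way from the gas phase into the SMD (solvation model based on density) continuum model of acetonitrile, at B3LYP-D3(BJ)/def2-SVP, in electronic energy: the two values count as about the same. Next to it, the barrier, counted from the reactant at its lowest located minimum, moves by 0.4 kcal/mol on the way from the gas phase into the SMD (solvation model based on density) continuum model of toluene, at B3LYP-D3(BJ)/def2-SVP, in electronic energy: the two values count as about the same.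

B: How high is the climb in the gas phase?

A: Level after level on the same structures (the saddle point and the minima on both sides, from B3LYP-D3(BJ)/def2-SVP), the barrier in free energy (harmonic, 1 atm) above the reactant at its lowest located minimum in the gas phase reads 31.0 kcal/mol at B3LYP-D3(BJ)/def2-SVP, 32.0 kcal/mol at B3LYP-D3(BJ)/def2-TZVP, 32.8 kcal/mol at M06-2X/6-311+G(d,p), 29.7 kcal/mol at PBE0-D3(BJ)/def2-SVP and 33.0 kcal/mol at ωB97M-V/def2-TZVP. The blind forecast of 29.0 kcal/mol for the barrier in free energy (harmonic, 1 atm) above the reactant at its lowest located minimum at ωB97M-V/def2-TZVP//B3LYP-D3(BJ)/def2-SVP in the gas phase proved 4.0 kcal/mol too low.

B: What does the closure deliver overall?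

A: The calculation assigns the ring closure a reaction energy of -15.4 kcal/mol at ωB97M-V/def2-TZVP//B3LYP-D3(BJ)/def2-SVP in the gas phase, in free energy (harmonic, 1 atm), between the reactant and the product, each at its lowest located minimum.

B: Now the geometry of the new bond.

A: The ring in the optimised product has a C8-C1 distance of 1.55 Å at the product end of the path, and the saddle point has a C8-C1 distance of 2.33 Å at the transition state. The forecast of 2.17 Å for C8-C1 proved 0.16 Å too short.

B: What do the electrons do along the way?

A: The bond orders are of Wiberg's kind, in the IAO basis and the charges are IAO charges, at B3LYP-D3(BJ)/def2-SVP. The two ends of the chain come first. The path shows C8 with a charge of -0.26 e at the reactant end of the path, and then C8 with a charge of -0.27 e at the transition state. At the other terminus it shows C1 with a charge of -0.14 e at the reactant end of the path, and then C1 with a charge of -0.13 e at the transition state.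

B: How far has the new bond come?

A: The saddle point shows a bond order of 0.39 for C8-C1. C8-C1 has covered 38% of the way to its product bond order.

B: And the bonds along the chain?

A: The saddle point has a bond order of 1.45 for C7-C6, a bond order of 1.47 for C9-C5 and a bond order of 1.47 for C8-C7. Beside them stand a bond order of 1.39 for C6-C9 and a bond order of 1.40 for C5-C1.

B: Where on the path does that place the saddle point?

A: The blind forecast that the transition state would be central does not hold: the transition state is early.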